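I begin with what the forecaster could see. It had the structures, the bonds that change, the level, the medium and the question. It had no number from the calculation. I start from the same drawing. The step is `O=C1CC[N+:5](=[CH2:7])[N-:6]1.C[C:2](C=O)=[CH2:1]>>C[C@:2]1(C=O)[CH2:7][N:5]2CCC(=O)[N:6]2[CH2:1]1`.

As drawn, from left to right, this step is a 1,3-dipolar cycloaddition of an azomethine imine to an alkene.

Partner A is `[CH2:7]=[N+:5]1CCC(=O)[N-:6]1`, which bears N5, N6 and C7, and partner B is `[CH2:1]=[C:2](C)C=O`, which bears C1 and C2.

I read the drawing atom by atom. Partner A is a five-membered ring. That ring holds N5, N6, a carbonyl carbon and two methylene carbons. N5 bears the positive charge and a double bond to the methylene C7. N6 bears the negative charge and is bonded to the carbonyl carbon. In partner B, C1 is the methylene end of the double bond. C2 is the other end, and it bears a methyl group and a formyl group. Two bonds form: C7-C2 and N6-C1. C7-N5 drops to a single bond. C2-C1 drops to a single bond too. The product as drawn has two five-membered rings that share a nitrogen-nitrogen bond. The transition state I follow is exo, with the formyl group s-trans to the C2-C1 double bond. That is the whole drawing, and I commit to it.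

Now the forecaster's reasoning. The forecaster reasoned that the dipole would act as the nucleophile toward partner B, through N6 at C1. It expected N6-C1 to be clearly the shorter contact at the transition state. The forecaster argued that C7-C2 would be held back because C2 becomes a quaternary carbon bearing methyl and formyl. It expected that contact to stay stretched. For the barrier, the forecaster reasoned that counting from the complex would remove part of the entropy penalty. It expected this path to lack a favourable carbonyl alignment and to pay some cost at the quaternary centre. The forecaster pictured one bond well advanced and the other only partly formed. It concluded that the transition state would sit in the middle of the reaction coordinate.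

Now the calculation. I go bond by bond. What length does C7-C2 reach at the saddle point? The optimised structure has a C7-C2 distance of 2.27 Å at the transition state. The forecast of 2.45 Å for C7-C2 came out 0.18 Å too long.

I take the other forming bond next. That same structure has an N6-C1 distance of 2.02 Å. The forecast of 2.05 Å for N6-C1 came out 0.03 Å too long, which counts as a hit.

For scale, I turn to the other end and find a C7-C2 distance of 1.56 Å at the product end of the path and an N6-C1 distance of 1.44 Å.

Now the path itself. The path runs in one stage. Charges are IAO charges and bond orders are Wiberg bond orders in the IAO basis, at B3LYP-D3(BJ)/def2-SVP. How far have the bonds come at the saddle point? I read a bond order of 0.33 for C7-C2 at the transition state and a bond order of 0.45 for N6-C1. The two old bonds show a bond order of 1.40 for C7-N5 and a bond order of 1.37 for C2-C1. C7-C2 stands at 34% of its change in bond order. N6-C1 stands at 44% of its change in bond order. The two forming bonds have made 39% of their change in bond order on average. The calculation assigns a synchronicity of 0.87 at the transition state. The blind forecast that the transition state would be central does not hold: the saddle point is early.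

Next, charge. Partner A has given up 0.09 e of charge at the transition state, and partner B has taken up 0.09 e of charge at the transition state. I check the orbitals beside that. The gap from the HOMO of partner A to the LUMO of partner B at B3LYP-D3(BJ)/def2-SVP, 4.4 eV, is smaller than the gap from the HOMO of partner B to the LUMO of partner A at B3LYP-D3(BJ)/def2-SVP, 5.4 eV.

Now the energy. What follows is free energy (low modes after Grimme, 1 atm) at ωB97M-V/def2-TZVP on geometries from B3LYP-D3(BJ)/def2-SVP in the gas phase, with each barrier counted from the complex of the two partners, wherever nothing else is named. I want the cost of bending the partners. The electronic distortion energy of partner B at B3LYP-D3(BJ)/def2-SVP in the gas phase, 11.0 kcal/mol, is smaller than that of partner A, 13.3 kcal/mol.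

How far down does the product lie? Across the path I get a reaction energy that comes to -26.1 kcal/mol between the minima at the two ends of the path, in free energy (low modes after Grimme, 1 atm) at ωB97M-V/def2-TZVP//B3LYP-D3(BJ)/def2-SVP in the gas phase.

One question remains, the climb from the complex. With the saddle point and the minima on both sides kept as optimised at B3LYP-D3(BJ)/def2-SVP, the barrier in free energy (low modes after Grimme, 1 atm) above the complex of the two partners in the gas phase comes to 16.1 kcal/mol at B3LYP-D3(BJ)/def2-SVP, 18.1 kcal/mol at M06-2X/6-311+G(d,p), 15.5 kcal/mol at PBE0-D3(BJ)/def2-TZVP, 20.4 kcal/mol at ωB97X-D/def2-TZVP and 18.5 kcal/mol at ωB97M-V/def2-TZVP. The blind forecast of 20.0 kcal/mol for the barrier in free energy (low modes after Grimme, 1 atm) above the complex of the two partners at ωB97M-V/def2-TZVP//B3LYP-D3(BJ)/def2-SVP in the gas phase came out 1.5 kcal/mol too high, which counts as a hit.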